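`C[N+:4](=[CH2:9])[N-:3]C(=O)c1ccccc1.CS[C:5]#[CH:1]`

Two bonds have to form, C9-C1 and N3-C5, and the reaction as drawn is `C[N+:4](=[CH2:9])[N-:3]C(=O)c1ccccc1.CS[C:5]#[CH:1]>>CS[C:5]1=[CH:1][CH2:9][N:4](C)[N:3]1C(=O)c1ccccc1`. No bond is drawn as broken outright. C9-N4 drops to a single bond, and C1-C5, a triple bond in the alkyne, is a double bond in the ring.

One reactant, `[CH2:9]=[N+:4](C)[N-:3]C(=O)c1ccccc1`, carries a methyl group on N4 and a methylene end, C9, doubly bonded to that nitrogen. N4 bears the formal positive charge; its neighbour N3 bears the formal negative charge and the benzoyl group. The other reactant, `[CH:1]#[C:5]SC`, is a terminal alkyne: C1 holds a hydrogen and C5 holds the methylthio group. The new bonds join C9 to C1 and N3 to C5, so the chain C9, N4, N3 closes onto the two alkyne carbons. The product, `CS[C:5]1=[CH:1][CH2:9][N:4](C)[N:3]1C(=O)c1ccccc1`, holds a five-membered ring with two neighbouring nitrogens. In that ring N3 keeps the benzoyl group, N4 the methyl group, C5 the methylthio group and C1 its hydrogen.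

The step drawn here, read from left to right, is a 1,3-dipolar cycloaddition of an azomethine imine to an alkyne.

The open matters are where the transition state lies, how high it stands, and how the two new bonds share out their change. For the energies, the level here is B3LYP-D3(BJ)/def2-SVP in the gas phase and the kind of energy electronic energy, save where another is named; a barrier is measured from the complex of the two partners. For the bonds, bond orders are Wiberg bond orders in the IAO basis.

Where on the path does the transition state lie? The transition state is reached at 21% of the stretch of the path in which the bonds change. The atoms to look at there are C9 and C1 on one side, N3 and C5 on the other. 21% of the way along the stretch of the path in which the bonds change the electronic energy at B3LYP-D3(BJ)/def2-SVP in the gas phase lies 7.8 kcal/mol above the complex of the two partners; C9-C1 measures 2.09 Å (bond order 0.37), N3-C5 measures 2.80 Å (0.12).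

How far have the bond changes come at that point? Judged by how far the bond changes have come at the transition state, 24% on average (under 40% early, over 60% late), the transition state is early; the per cent of the stretch says where it lies on the way, which is another measure.

How high is the climb? The calculation finds a 7.8 kcal/mol barrier in electronic energy above the complex of the two partners at B3LYP-D3(BJ)/def2-SVP in the gas phase. Right beside it stands a 12.8 kcal/mol barrier in electronic energy above the complex of the two partners at ωB97M-V/def2-TZVP//B3LYP-D3(BJ)/def2-SVP in the gas phase.

Do C9-C1 and N3-C5 change together or one after the other? Along the path N3-C5 lags behind C9-C1. At the transition state, C9-C1 is further along than N3-C5. For the two new bonds, C9-C1 is half changed at 27% of the stretch of the path in which the bonds change, and N3-C5 is half changed at 70% of that stretch. The path has a single stage.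

The atoms to look at next are N3 and C5, with C9 and C1 beside them. 98% of the way along the stretch of the path in which the bonds change the electronic energy at B3LYP-D3(BJ)/def2-SVP in the gas phase lies 39.2 kcal/mol below the complex of the two partners; C9-C1 measures 1.51 Å (bond order 1.00), N3-C5 measures 1.59 Å (0.93).

From the point at 98% of that stretch the energy has 14.0 kcal/mol yet to fall to the minimum at the product end of the path. The calculation closes with a reaction energy in electronic energy between the minima at the two ends of the path at B3LYP-D3(BJ)/def2-SVP in the gas phase that comes to -53.2 kcal/mol.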